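Let us put the step on the board: `C[Si](C)(C)O[C:7](=[CH2:4])[O:2][CH2:1]/[CH:9]=[CH:6]/C#N>>C[Si](C)(C)O[C:7]([CH2:4][C@H:6](C#N)[CH:9]=[CH2:1])=[O:2]`. C7 carries the trimethylsilyloxy group and O2, and its double bond runs to the methylene end C4. O2 links C7 to C1, a methylene carbon. C1 is joined to C9, and C9 is double-bonded to C6, which bears the cyano group. Across this chain, C4-C6 forms and O2-C1 breaks. The step drawn here, read from left to right, is a Claisen-type [3,3]-sigmatropic rearrangement of an allyl vinyl or allyl aryl ether, sulfide or amine. The reacting atoms form a ring of six atoms at the transition state, and that ring is a boat.

The forecaster reasoned that the silyloxy group on C7 would raise the electron density at C4. It reasoned, mistakenly, that the cyano group would make C6 electrophilic, when in fact that group makes the far carbon, C9, the electrophilic end of the alkene. On that mistaken premise, the pairing of C4 with C6 should ease formation of the new bond and bring the barrier under that of an unsubstituted system. The forecaster judged that a boat would lie above a chair path. For the overall change, the forecaster reasoned that a carbonyl double bond and a new carbon-carbon bond would outweigh the two bonds given up. It expected the lost conjugation between the cyano group and the alkene to offset part of that gain. The forecaster concluded that the reaction should release a lot of energy.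

Now we need a common yardstick for the climb. The setting, unless another is named: electronic energy, ωB97M-V/def2-TZVP//B3LYP-D3(BJ)/def2-SVP, the gas phase, with a barrier measured from the reactant at its lowest located minimum. The calculation arrives at a barrier of 29.5 kcal/mol at ωB97M-V/def2-TZVP//B3LYP-D3(BJ)/def2-SVP in the gas phase, in electronic energy, above the reactant at its lowest located minimum. On the height of the saddle point, the blind forecast of 28.0 kcal/mol for the barrier in electronic energy above the reactant at its lowest located minimum at ωB97M-V/def2-TZVP//B3LYP-D3(BJ)/def2-SVP in the gas phase lies 1.5 kcal/mol under the calculated value and counts as a hit.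

Now we walk through the kinds of energy. Zero-point energy enters first, with a barrier of 28.3 kcal/mol at ωB97M-V/def2-TZVP//B3LYP-D3(BJ)/def2-SVP in the gas phase, in electronic energy with zero-point energy, above the reactant at its lowest located minimum. The enthalpy of activation is the enthalpy of the transition state minus the enthalpy of the reactant. For that quantity we have a barrier of 27.9 kcal/mol at ωB97M-V/def2-TZVP//B3LYP-D3(BJ)/def2-SVP in the gas phase, in enthalpy, above the reactant at its lowest located minimum. Moving to free energy, we find a barrier of 29.3 kcal/mol at ωB97M-V/def2-TZVP//B3LYP-D3(BJ)/def2-SVP in the gas phase, in free energy (harmonic, 1 atm), above the reactant at its lowest located minimum. Treating the low modes after Grimme and changing the standard state, we reach a barrier of 29.0 kcal/mol at ωB97M-V/def2-TZVP//B3LYP-D3(BJ)/def2-SVP in the gas phase, in free energy (low modes after Grimme, 1 M), above the reactant at its lowest located minimum.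

Next we keep the structures and change the level. Keeping the structures of the saddle point and of the minima on both sides as B3LYP-D3(BJ)/def2-SVP gave them, the barrier in electronic energy above the reactant at its lowest located minimum in the gas phase is 23.4 kcal/mol at B3LYP-D3(BJ)/def2-SVP, 21.4 kcal/mol at B3LYP-D3(BJ)/6-31G(d), 30.8 kcal/mol at M06-2X/def2-TZVP, 30.7 kcal/mol at ωB97X-D/def2-SVP and 29.5 kcal/mol at ωB97M-V/def2-TZVP. Set against the geometry's own level, in electronic energy in the gas phase, the change from B3LYP-D3(BJ)/def2-SVP to M06-2X/def2-TZVP//B3LYP-D3(BJ)/def2-SVP raises the barrier, counted from the reactant at its lowest located minimum, by 7.4 kcal/mol. For the other pair we take up, in electronic energy in the gas phase, the change from B3LYP-D3(BJ)/def2-SVP to B3LYP-D3(BJ)/6-31G(d)//B3LYP-D3(BJ)/def2-SVP lowers the barrier, counted from the reactant at its lowest located minimum, by 2.0 kcal/mol.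

Then we turn to the continuum media. For acetonitrile, at B3LYP-D3(BJ)/def2-SVP, in electronic energy, the SMD (solvation model based on density) continuum model of acetonitrile in place of the gas phase moves the barrier, counted from the reactant at its lowest located minimum, by 0.3 kcal/mol: the two values count as about the same. For toluene, at B3LYP-D3(BJ)/def2-SVP, in electronic energy, the SMD (solvation model based on density) continuum model of toluene in place of the gas phase moves the barrier, counted from the reactant at its lowest located minimum, by 0.0 kcal/mol: the two values count as about the same.

Now to where the step leads. The step has a reaction energy of -31.4 kcal/mol at ωB97M-V/def2-TZVP//B3LYP-D3(BJ)/def2-SVP in the gas phase, in electronic energy, between the minima at the two ends of the path. The blind forecast of -20.0 kcal/mol for the reaction energy in electronic energy between the reactant and the product, each at its lowest located minimum at ωB97M-V/def2-TZVP//B3LYP-D3(BJ)/def2-SVP in the gas phase lies 11.6 kcal/mol over the calculated value.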